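`CC1CCN(C[C@H](O)[C@]23CC[C@H](C[C:7]2=[O:6])C3(C)C)CC1.[IrH+:3]<-1<-2<-3<-4<-5([N:1](S(=O)(c6ccc(cc6)C)=O)CC[NH2:5]5)<-[cH]5[cH]1[cH-]4[cH]3[cH]25`

Our organic partner is a bicyclic ketone, O6 on C7, whose neighbouring quaternary carbon carries a side chain with a hydroxyl group and a methylpiperidine. It holds no bond to iridium; H3 sits on Ir3 and H5 on N5. The step: `CC1CCN(C[C@H](O)[C@]23CC[C@H](C[C:7]2=[O:6])C3(C)C)CC1.[IrH+:3]<-1<-2<-3<-4<-5([N:1](S(=O)(c6ccc(cc6)C)=O)CC[NH2:5]5)<-[cH]5[cH]1[cH-]4[cH]3[cH]25>>CC1CCN(C[C@H](O)[C@]23CC[C@H](C[C@H:7]2[OH:6])C3(C)C)CC1.[Ir+:3]<-1<-2<-3<-45(<-[cH]6[cH]1[cH-]4[cH]3[cH]62)[NH:5]CC[N:1]5S(=O)(=O)c1ccc(C)cc1`. The ligands of Ir3 at the start include cyclopentadienyl and a tosylated ethylenediamine. In kind, the step is a transfer of two hydrogens, one from iridium and one from nitrogen, to a carbonyl group. As the drawing has it, C7-H3 and O6-H5 form, and Ir3-H3 and N5-H5 break. OrbMol v2 (a neural network potential) produced both geometries and energies. The two drawn molecules lie together as a single complex at the start and at the end. Just this one step of the cycle was calculated. The whole is neutral, as the charges drawn on the metal and on its ring cancel.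

The forecaster had the drawing, the kind of step, the method and a note on the starting form, but no number. The forecaster read the anionic ring on iridium as electron-rich, making H3 fairly hydridic, while the tosyl group on N1 steadied the amido product and sharpened the acidity of H5. The forecaster reasoned that this pointed to a concerted outer-sphere transfer, with O6 first taking a hydrogen bond from H5, hydride delivery to C7 leading and the proton following late. The weak point was the carbonyl: C7 lay in a rigid cage beside a quaternary carbon, so the ring on iridium was thought to clash on approach and push the barrier above that of a simple ketone. For the overall energy, the new carbon-hydrogen and oxygen-hydrogen bonds seemed offset by the lost iridium hydride and amine proton, leaving the step mildly uphill. The forecaster judged that a mildly uphill step called for a central to slightly late saddle point.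

Now the calculation. How far has H3 left the metal? Before the step Ir3-H3 is 1.57 Å, at the saddle point 1.85 Å. And toward C7? C7-H3 is 1.25 Å in the transition structure and 1.10 Å after the step. Did the forecast place those distances well? The guess of 1.50 Å for C7-H3 at the transition state was 0.25 Å too long. The guess for Ir3-H3 at the transition state, 1.74 Å, lay 0.11 Å too short. What happens to H5 meanwhile? N5-H5 goes from 1.02 Å before the step to 1.21 Å at the saddle. O6-H5 is 0.98 Å after the step. No length is given for O6-H5 at the transition state, where the method is less sure. At the transition state the hydride lies nearer to carbon than to the metal but still bridges both, and the proton is on the move. What does the carbonyl do? O6-C7 goes from 1.21 Å before the step to 1.32 Å at the saddle point and to 1.42 Å after the step. And the nitrogens on the metal? Ir3-N5 passes from 2.13 Å through 2.09 Å in the transition structure to 1.97 Å. Ir3-N1 comes to 2.07 Å at the saddle point, against 2.09 Å before the step and 1.99 Å after the step. At what angle does the hydride cross? The angle Ir3-H3-C7 measures 138° at the saddle.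

Energies next. OrbMol v2 approximates ωB97M-V/def2-TZVPD, and a small network taught at that level on like steps corrected its electronic energies. Electronic energies include no zero-point energy, while a hydrogen moves in this step. The scale is gas-phase electronic energy, from the starting minimum. The computation yields a 28.7 kcal/mol barrier and 21.5 kcal/mol for the reverse step. Only one starting conformer and arrangement of the partners was followed. The guess for the barrier, 14.0 kcal/mol, lay 14.7 kcal/mol too low. How far uphill does the step end? The second minimum sits 7.2 kcal/mol above the first. For the end minus the start the guess was 3.0 kcal/mol, 4.2 kcal/mol too low.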